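A: Look at what surrounds the ring in `O=C(C(F)(F)F)[CH2:6][c:8]1[n:7][o:1][c:4](=O)[o:5]1>>O=C(C(F)(F)F)[CH2:6][N:7]=[C:8]=[O:5].O=[C:4]=[O:1]`. The reactant holds a five-membered ring. C8 carries the methylene C6 and stands between N7 and O5. C4 carries the exocyclic oxygen and stands between O1 and O5. C6 in turn bears a trifluoromethyl ketone.

B: Which bonds change?

A: C6-N7 forms, while C6-C8, N7-O1 and C4-O5 break.

A: The step drawn here, read from left to right, is a loss of carbon dioxide from a dioxazolone to an isocyanate (the Lossen type).

B: What should one expect from these structures alone?

A: The forecaster reasoned that the migrating methylene should be electron-poor with a trifluoromethyl ketone on it. It expected this to slow the migration onto nitrogen. It judged that the barrier should sit somewhat above that of a simple alkyl dioxazolone.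

B: And the energy of the whole step?

A: The forecaster reasoned that the products should lie strongly downhill because strong carbon-oxygen and carbon-nitrogen double bonds would replace a ring with a weak nitrogen-oxygen bond.

B: Fix the count, then. What are the terms?

A: Barriers are counted from the reactant at its lowest located minimum; unless something else is named they are given in electronic energy, in the gas phase, at ωB97M-V/def2-TZVP//B3LYP-D3(BJ)/def2-SVP.

B: How high is the climb?

A: The calculation arrives at a 42.6 kcal/mol barrier in electronic energy above the reactant at its lowest located minimum at ωB97M-V/def2-TZVP//B3LYP-D3(BJ)/def2-SVP in the gas phase. The blind forecast of 37.0 kcal/mol for the barrier in electronic energy above the reactant at its lowest located minimum at ωB97M-V/def2-TZVP//B3LYP-D3(BJ)/def2-SVP in the gas phase came out 5.6 kcal/mol too low.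

B: Does the reactant end of the path give the same count?

A: That end of the path carries a 41.5 kcal/mol barrier in electronic energy above the minimum at the reactant end of the path at ωB97M-V/def2-TZVP//B3LYP-D3(BJ)/def2-SVP in the gas phase.

B: Keep the geometries and change the level.

A: On the geometries optimised at B3LYP-D3(BJ)/def2-SVP, the saddle point's and those of the minima on both sides, the barrier in electronic energy above the reactant at its lowest located minimum in the gas phase comes to 38.7 kcal/mol at B3LYP-D3(BJ)/def2-SVP, 39.3 kcal/mol at B3LYP/6-31G(d), 46.4 kcal/mol at M06-2X/def2-TZVP, 43.5 kcal/mol at ωB97X-D/def2-TZVP and 42.6 kcal/mol at ωB97M-V/def2-TZVP.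

B: And each shift on its own?

A: Set against B3LYP-D3(BJ)/def2-SVP, M06-2X/def2-TZVP//B3LYP-D3(BJ)/def2-SVP raises the barrier, counted from the reactant at its lowest located minimum, by 7.7 kcal/mol, both in electronic energy in the gas phase. Next, set against B3LYP-D3(BJ)/def2-SVP, ωB97X-D/def2-TZVP//B3LYP-D3(BJ)/def2-SVP raises the barrier, counted from the reactant at its lowest located minimum, by 4.8 kcal/mol, both in electronic energy in the gas phase. Last, set against B3LYP-D3(BJ)/def2-SVP, B3LYP/6-31G(d)//B3LYP-D3(BJ)/def2-SVP moves the barrier, counted from the reactant at its lowest located minimum, by 0.6 kcal/mol, which counts as about the same, both in electronic energy in the gas phase.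

B: What does a continuum solvent do?

A: Going from the gas phase to a conductor-like polarizable continuum model of acetonitrile at B3LYP-D3(BJ)/def2-SVP, in electronic energy, raises the barrier, counted from the reactant at its lowest located minimum, by 2.0 kcal/mol. Then, going from the gas phase to the SMD (solvation model based on density) continuum model of acetonitrile at B3LYP-D3(BJ)/def2-SVP, in electronic energy, raises the barrier, counted from the reactant at its lowest located minimum, by 2.2 kcal/mol.

B: Where does the step lead?

A: The path closes with a reaction energy in electronic energy between the minima at the two ends of the path at ωB97M-V/def2-TZVP//B3LYP-D3(BJ)/def2-SVP in the gas phase that comes to -38.9 kcal/mol. The two sides also show a reaction energy in electronic energy between the separate, relaxed molecules of the two sides at ωB97M-V/def2-TZVP//B3LYP-D3(BJ)/def2-SVP in the gas phase that comes to -38.9 kcal/mol. The same step carries a reaction energy in electronic energy between the minima at the two ends of the path at B3LYP-D3(BJ)/def2-SVP in the gas phase that comes to -43.6 kcal/mol. The blind forecast of -52.0 kcal/mol for the reaction energy in electronic energy between the separate, relaxed molecules of the two sides at ωB97M-V/def2-TZVP//B3LYP-D3(BJ)/def2-SVP in the gas phase came out 13.1 kcal/mol too low.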